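The forecaster thought the ring in `C[Si](C)(C)[c:8]1[cH:1][cH:6]oc(=O)[cH:2]1.FC(F)[C:4]#[CH:5]>>C[Si](C)(C)[C:8]1=[CH:1][C@H:6]2OC(=O)[C@@H:2]1[C:4](C(F)F)=[CH:5]2` would be reluctant to react. As drawn, from left to right, this step is a Diels-Alder reaction of a 2-pyrone with an alkyne. Partner A is `C[Si](C)(C)[c:8]1[cH:1][cH:6]oc(=O)[cH:2]1`, which bears C1, C2, C6 and C8, and partner B is `[CH:5]#[C:4]C(F)F`, which bears C4 and C5.

The drawing settles a good deal. Partner A is a six-membered ring of five carbons and one oxygen. C2 sits next to the carbonyl carbon, C6 sits next to the ring oxygen, and the trimethylsilyl group stands on C8, between C2 and C1. In partner B the difluoromethyl group stands on C4, and C5 is the terminal alkyne carbon with its hydrogen. Two bonds form, C2-C4 and C6-C5. The drawn product has a new carbon ring of six atoms, C2, C8, C1, C6, C5 and C4, and the ester group bridges C2 and C6. In that product C8 and C1 share a double bond, and C4 and C5 share a double bond where the alkyne stood.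

The forecaster reasoned that the ring would give up stabilisation on reacting and that an alkyne would be a poorer reaction partner than an alkene. It judged the difluoromethyl group to be only mildly withdrawing, so neither partner should strongly activate the other. The forecaster inferred a figure for the barrier from these points. It reasoned that C2 would be the more nucleophilic end of the ring and that C4 would be the more electrophilic alkyne carbon, though the second point is probably mistaken, as a withdrawing group on C4 usually makes the terminal carbon, C5, the more electrophilic one. The forecaster concluded that C2-C4 should be moderately more advanced than C6-C5 at the transition state. It inferred a separate distance for each bond from that argument. The forecaster argued that the lost ring stabilisation and the height of the barrier should give a central transition state.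

Now for the calculation. The level is ωB97M-V/def2-TZVP//B3LYP-D3(BJ)/def2-SVP in the gas phase and the energies are given in free energy (harmonic, 1 M), unless something else is named; a barrier is counted from the complex of the two partners.

The two reactants come before the climb. Partner A has the HOMO of partner A at -6.5 eV at B3LYP-D3(BJ)/def2-SVP and the LUMO of partner A at -1.8 eV at B3LYP-D3(BJ)/def2-SVP. Partner B has the HOMO of partner B at -8.5 eV at B3LYP-D3(BJ)/def2-SVP and the LUMO of partner B at -0.1 eV at B3LYP-D3(BJ)/def2-SVP. Pairing the orbitals across the two molecules gives a gap of 6.4 eV from the HOMO of partner A to the LUMO of partner B at B3LYP-D3(BJ)/def2-SVP, and the opposite pairing gives a gap of 6.6 eV from the HOMO of partner B to the LUMO of partner A at B3LYP-D3(BJ)/def2-SVP.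

How high is the climb from the complex? The calculation gives a barrier in free energy (harmonic, 1 M) above the complex of the two partners at ωB97M-V/def2-TZVP//B3LYP-D3(BJ)/def2-SVP in the gas phase that comes to 27.2 kcal/mol. The blind forecast of 31.0 kcal/mol for the barrier in free energy (harmonic, 1 M) above the complex of the two partners at ωB97M-V/def2-TZVP//B3LYP-D3(BJ)/def2-SVP in the gas phase was 3.8 kcal/mol too high. The whole step comes with a -35.4 kcal/mol reaction energy in free energy (harmonic, 1 M) between the minima at the two ends of the path at ωB97M-V/def2-TZVP//B3LYP-D3(BJ)/def2-SVP in the gas phase.

Next comes the geometry of the saddle point. At the carbonyl end of the ring, the optimised structure has C2-C4 measuring 2.26 Å at the transition state. The forecast of 2.15 Å for C2-C4 was 0.11 Å too short, which counts as a hit. At the oxygen end of the ring, the same structure has C6-C5 measuring 2.21 Å. The forecast of 2.30 Å for C6-C5 was 0.09 Å too long, which counts as a hit. Side by side, C6-C5 at the transition state, 2.21 Å, is shorter than C2-C4, 2.26 Å. As a yardstick, the bicyclic product has C2-C4 measuring 1.52 Å at the product end of the path and C6-C5 measuring 1.52 Å.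

Distances leave open how much bonding is present at the saddle point. Bond orders are Wiberg bond orders in the IAO basis and charges are IAO charges, at B3LYP-D3(BJ)/def2-SVP. The bond order of C2-C4 at the transition state, 0.30, and that of C6-C5, 0.34, are about the same, and the pair has a synchronicity of 0.95 at the transition state. Inside the ring, the computed structure shows C8-C1 with a bond order of 1.42 at the transition state, C2-C8 with a bond order of 1.39 and C1-C6 with a bond order of 1.39. The alkyne unit shows C4-C5 with a bond order of 2.46.

The reacting carbons can be checked for charge as well. At the carbonyl end of the ring the calculation has -0.21 e on C2 at the reactant end of the path and -0.18 e on C2 at the transition state. At the oxygen end it has 0.10 e on C6 at the reactant end of the path and 0.10 e on C6 at the transition state. The alkyne carbon with the difluoromethyl group has -0.06 e on C4 at the reactant end of the path and -0.07 e on C4 at the transition state. The terminal alkyne carbon has -0.17 e on C5 at the reactant end of the path and -0.18 e on C5 at the transition state.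

How far have the new bonds come at the saddle point? C2-C4 has made 30% of its change in bond order, and C6-C5 has made 34% of its change in bond order. The two forming bonds have made 32% of their change in bond order on average. Along the path the bonds change in one stage. The blind forecast that the transition state would be central does not hold: the transition state is early.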